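`COC(=O)[C:7]1=[CH:4][C@@H:6]2[O:10][C:8](=O)[C@H:3]1[CH:11]=[C:5]2C`

Bonds to make and break, by label: C3-C8 and C6-O10 are the pair to watch in `COC(=O)[C:7]1=[CH:4][C@@H:6]2[O:10][C:8](=O)[C@H:3]1[CH:11]=[C:5]2C>>COC(=O)[c:7]1[cH:4][cH:6][c:5](C)[cH:11][cH:3]1.O=[C:8]=[O:10]`. The step drawn here, read from left to right, is a retro-Diels-Alder loss of carbon dioxide from the bicyclic adduct of a 2-pyrone and an alkyne.

The left side is one molecule, `COC(=O)[C:7]1=[CH:4][C@@H:6]2[O:10][C:8](=O)[C@H:3]1[CH:11]=[C:5]2C`, a bicycle whose six-membered carbon ring is spanned by a two-atom lactone bridge. The bridgeheads are C3 and C6, each with one hydrogen. Three links run between them: C7 and C4, joined by a double bond; C11 and C5, joined by a double bond; and C8 and O10, the lactone. C7 carries the methyl ester group, C5 a methyl group, and C8 its carbonyl oxygen. The right side is two molecules: `COC(=O)[c:7]1[cH:4][cH:6][c:5](C)[cH:11][cH:3]1`, a benzene ring with the ester and methyl groups para to each other, and carbon dioxide, `O=[C:8]=[O:10]`. C3-C8 breaks and C6-O10 breaks, and no new bond forms between atoms that were apart in the adduct. C8 leaves with both its oxygens, and O10-C8 rises to a double bond. C3-C7, C3-C11, C4-C6 and C6-C5 gain double-bond character. C7-C4 and C11-C5, double as drawn on the left, are bonds of the benzene ring on the right.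

Electronic energies in the gas phase are used throughout; by reaction energy is meant the difference between the separate, relaxed molecules of the two sides; both levels are run on one set of geometries, from B3LYP-D3(BJ)/def2-SVP. The reaction energy of this step is -46.2 kcal/mol at M06-2X/def2-TZVP, -43.7 kcal/mol at ωB97M-V/def2-TZVP; the shift is +2.5 kcal/mol. In this class, with 367 steps counted, the median shift is +2.7 kcal/mol, with eight of ten between +2.4 kcal/mol and +3.2 kcal/mol; this step is among those counted and lies inside that span. For a further step in this class, the reaction energy at ωB97M-V/def2-TZVP is estimated as the one at M06-2X/def2-TZVP plus 2.7 kcal/mol, allowing 0.5 kcal/mol, that span's farthest reach from its median; the margin tells how well the one level can stand in for the other in this class, not how accurate either is. Worked on this step, -46.2 kcal/mol plus 2.7 kcal/mol makes -43.5 kcal/mol, where ωB97M-V/def2-TZVP gives -43.7 kcal/mol, 0.2 kcal/mol away, inside the margin.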